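I read the groups off the drawing: `CC(=O)[N-:4]/[N+:9](C)=[N:1]/C.CC[C:8]#[CH:6]>>CC[C:8]1=[CH:6][N:4](C(C)=O)[N:9](C)[N:1]1C`. N4 carries the acetyl group and the formal negative charge. N9, the central nitrogen, carries a methyl group and the formal positive charge. N1 carries the other methyl group and a double bond to N9. On the alkyne, C8 bears the ethyl group and C6 bears a hydrogen. Two bonds form: N1-C8 and N4-C6. The product ring holds five atoms: N4, N9, N1, C8 and C6.

The step drawn here, read from left to right, is a 1,3-dipolar cycloaddition of an azimine to an alkyne.

What should the climb cost? The forecaster reasoned that the acetyl group would delocalise the charge on N4 and lower the dipole's ground state. That should raise the barrier somewhat. An unactivated alkyne should add to the barrier as well. The methyl groups on N1 and N9 would add a further cost. The forecaster judged the barrier to be typical of unactivated dipole and alkyne pairs.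

And the energy of the whole step? The forecaster expected two new sigma bonds to outweigh the lost pi bond and the dipole's delocalisation. It reasoned that the new ring would hold two weak nitrogen-nitrogen single bonds. It expected the lost acetyl stabilisation to temper the energy release further. The step should come out clearly downhill, but not extremely so.

Now I need numbers. The level is ωB97M-V/def2-TZVP//B3LYP-D3(BJ)/def2-SVP in the gas phase and the energies are given in electronic energy, unless something else is named; a barrier is counted from the separated molecules. I start from the bare saddle point. The calculation finds a 13.0 kcal/mol barrier in electronic energy above the separated molecules at ωB97M-V/def2-TZVP//B3LYP-D3(BJ)/def2-SVP in the gas phase. On the height of this climb, the blind forecast of 20.0 kcal/mol for the barrier in electronic energy above the separated molecules at ωB97M-V/def2-TZVP//B3LYP-D3(BJ)/def2-SVP in the gas phase lies 7.0 kcal/mol over the calculated value.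

Next I add the vibrational ground state. That brings a 14.3 kcal/mol barrier in electronic energy with zero-point energy above the separated molecules at ωB97M-V/def2-TZVP//B3LYP-D3(BJ)/def2-SVP in the gas phase.

The enthalpy of activation is the heat content of the saddle point minus that of the separated molecules, with zero-point and thermal energy included. Here I get a 13.6 kcal/mol barrier in enthalpy above the separated molecules at ωB97M-V/def2-TZVP//B3LYP-D3(BJ)/def2-SVP in the gas phase.

I move on to free energy. The same saddle point now stands at a 27.7 kcal/mol barrier in free energy (harmonic, 1 atm) above the separated molecules at ωB97M-V/def2-TZVP//B3LYP-D3(BJ)/def2-SVP in the gas phase. Going from electronic energy to free energy (harmonic, 1 atm) at B3LYP-D3(BJ)/def2-SVP in the gas phase raises the barrier, counted from the separated molecules, by 14.7 kcal/mol.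

Another treatment leaves me with a 27.8 kcal/mol barrier in free energy (low modes after Grimme, 1 atm) above the separated molecules at ωB97M-V/def2-TZVP//B3LYP-D3(BJ)/def2-SVP in the gas phase.

The standard state comes last. One value is a 25.8 kcal/mol barrier in free energy (harmonic, 1 M) above the separated molecules at ωB97M-V/def2-TZVP//B3LYP-D3(BJ)/def2-SVP in the gas phase. Its partner is a 25.9 kcal/mol barrier in free energy (low modes after Grimme, 1 M) above the separated molecules at ωB97M-V/def2-TZVP//B3LYP-D3(BJ)/def2-SVP in the gas phase.

Now I go to where the step leads. The geometry level has a reaction energy of -47.7 kcal/mol in electronic energy between the minima at the two ends of the path at B3LYP-D3(BJ)/def2-SVP in the gas phase. The path carries a reaction energy of -47.9 kcal/mol in electronic energy between the minima at the two ends of the path at ωB97M-V/def2-TZVP//B3LYP-D3(BJ)/def2-SVP in the gas phase. The free molecules show a reaction energy of -62.3 kcal/mol in electronic energy between the separate, relaxed molecules of the two sides at ωB97M-V/def2-TZVP//B3LYP-D3(BJ)/def2-SVP in the gas phase. The blind forecast of -28.0 kcal/mol for the reaction energy in electronic energy between the separate, relaxed molecules of the two sides at ωB97M-V/def2-TZVP//B3LYP-D3(BJ)/def2-SVP in the gas phase lies 34.3 kcal/mol over the calculated value.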